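`C/[CH:4]=[N+:7](/C)[O-:1].CC[CH:3]=[C:2](C)C`

Bonds to make: C4-C2 and O1-C3, read off the labels in `C/[CH:4]=[N+:7](/C)[O-:1].CC[CH:3]=[C:2](C)C>>CC[C@H:3]1[O:1][N:7](C)[C@@H:4](C)[C:2]1(C)C`. Nothing is drawn as breaking outright, but C4-N7 drops to a single bond, and C2-C3 drops to a single bond. As drawn, from left to right, this step is a 1,3-dipolar cycloaddition of a nitrone to an alkene.

Stay with the drawing for a moment. O1 carries the negative charge and N7 the positive one, and both charges are gone in the product. C4 has a methyl group and a hydrogen, and N7 has a methyl group. On the alkene, C2 has two methyl groups, and C3 has an ethyl group and a hydrogen. With both new bonds in place, O1, N7, C4, C2 and C3 make up a five-membered ring in the product, and C2 keeps its two methyl groups right next to C4.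

The transition state here is the exo one, and at that saddle point the reacting atoms form a ring of five atoms. That saddle point and the minima on both sides were optimised at B3LYP-D3(BJ)/def2-SVP, and every other level in this account is a single point on those geometries. How high is the barrier at each level? What is the reaction energy at each? How far do the two numbers differ from one level to the next?

The setting, unless another is named: electronic energy, B3LYP-D3(BJ)/def2-SVP, the gas phase, with a barrier measured from the separated molecules. The calculation gives a 13.5 kcal/mol barrier at B3LYP-D3(BJ)/def2-SVP in the gas phase, in electronic energy, above the separated molecules. The step from end to end comes to a reaction energy of -28.1 kcal/mol at B3LYP-D3(BJ)/def2-SVP in the gas phase, in electronic energy, between the separate, relaxed molecules of the two sides.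

The neighbouring level keeps the basis set and changes the functional. That single point yields a 13.1 kcal/mol barrier at PBE0-D3(BJ)/def2-SVP//B3LYP-D3(BJ)/def2-SVP in the gas phase, in electronic energy, above the separated molecules. For the whole step it has a reaction energy of -34.5 kcal/mol at PBE0-D3(BJ)/def2-SVP//B3LYP-D3(BJ)/def2-SVP in the gas phase, in electronic energy, between the separate, relaxed molecules of the two sides. Set against B3LYP-D3(BJ)/def2-SVP, PBE0-D3(BJ)/def2-SVP//B3LYP-D3(BJ)/def2-SVP moves the barrier, counted from the separated molecules, by 0.4 kcal/mol: the two values count as about the same; both barriers are in electronic energy in the gas phase.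

Next comes another functional, taken with one basis set and then with another. The first of these single points comes to a 15.3 kcal/mol barrier at M06-2X/6-31G(d)//B3LYP-D3(BJ)/def2-SVP in the gas phase, in electronic energy, above the separated molecules. The same level has a reaction energy of -38.6 kcal/mol at M06-2X/6-31G(d)//B3LYP-D3(BJ)/def2-SVP in the gas phase, in electronic energy, between the separate, relaxed molecules of the two sides. Set against B3LYP-D3(BJ)/def2-SVP, M06-2X/6-31G(d)//B3LYP-D3(BJ)/def2-SVP raises the barrier, counted from the separated molecules, by 1.8 kcal/mol; both barriers are in electronic energy in the gas phase.

Now the second basis set with that functional. The saddle point there stands at a 17.8 kcal/mol barrier at M06-2X/6-311+G(d,p)//B3LYP-D3(BJ)/def2-SVP in the gas phase, in electronic energy, above the separated molecules. For the two ends of the step there is a reaction energy of -33.2 kcal/mol at M06-2X/6-311+G(d,p)//B3LYP-D3(BJ)/def2-SVP in the gas phase, in electronic energy, between the separate, relaxed molecules of the two sides. Set against B3LYP-D3(BJ)/def2-SVP, M06-2X/6-311+G(d,p)//B3LYP-D3(BJ)/def2-SVP raises the barrier, counted from the separated molecules, by 4.3 kcal/mol; both barriers are in electronic energy in the gas phase.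

The remaining level puts a further functional on that same basis set. Its single point shows a 19.3 kcal/mol barrier at ωB97X-D/6-311+G(d,p)//B3LYP-D3(BJ)/def2-SVP in the gas phase, in electronic energy, above the separated molecules. Its figure for the step is a reaction energy of -30.2 kcal/mol at ωB97X-D/6-311+G(d,p)//B3LYP-D3(BJ)/def2-SVP in the gas phase, in electronic energy, between the separate, relaxed molecules of the two sides. Set against B3LYP-D3(BJ)/def2-SVP, ωB97X-D/6-311+G(d,p)//B3LYP-D3(BJ)/def2-SVP raises the barrier, counted from the separated molecules, by 5.8 kcal/mol; both barriers are in electronic energy in the gas phase.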